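`C/C(C1CCC1)=[C:7]1/[CH2:4][C:2](=O)[O:3]1`

C4-C2 and O3-C7 are the two bonds that have to break in the reaction `C/C(C1CCC1)=[C:7]1/[CH2:4][C:2](=O)[O:3]1>>CC(C1CCC1)=[C:7]=[CH2:4].O=[C:2]=[O:3]`. As drawn, from left to right, this step is a loss of carbon dioxide from a 4-alkylidene beta-lactone to an allene.

What is the reactant? It is a four-membered ring of C7, C4, C2 and O3. C7 carries an exocyclic double bond to a carbon that bears a methyl group and a cyclobutyl group. C4 is a methylene carbon between C7 and C2, with two hydrogens, while C7 bears none. C2 is the carbonyl carbon of the ring, with its exocyclic oxygen, and O3 is the ring oxygen, bonded to C2 and to C7.

Where does the ring open? C4-C2 breaks and O3-C7 breaks. These two bonds lie on opposite sides of the ring, and their loss splits the molecule into two fragments.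

What is new in each fragment? C4-C7 rises to a double bond. C7 now bears two double bonds, and C4 is the methylene end of the allene `C=C=C(C)C1CCC1`. C2-O3 rises to a double bond, and C2 now bears two oxygens, each by a double bond, in `O=C=O`.

The two barriers told here count from the reactant at its lowest located minimum; in this class one molecule passes through the saddle point; all at B3LYP-D3(BJ)/def2-SVP, geometries and harmonic frequencies too, as an ideal gas at 298.15 K and 1 atm. A free energy of activation holds more than the electronic barrier: the changes in zero-point energy and thermal enthalpy, and the entropy change times minus the temperature. For this step the calculation gives 44.4 kcal/mol in electronic energy and 40.5 kcal/mol in free energy: its correction is -3.9 kcal/mol. -1.6 kcal/mol is the entropy term by itself: translation and nearly all rotation of the single molecule carry through to the saddle point unchanged.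

The class is counted over 60 steps: their median correction is -3.9 kcal/mol, and four in five of them fall between -4.5 kcal/mol and -3.1 kcal/mol; the step told here lies inside that range. Taking 3.9 kcal/mol off the electronic barrier of each of these steps gave the one in free energy to within 0.8 kcal/mol in at least four cases in five: the margin to keep. For this step the median correction gives 40.5 kcal/mol, the computed barrier 40.5 kcal/mol: a gap of 0.0 kcal/mol, inside the margin.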